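Student: How high is the barrier when these two molecules close a ring, and what does the transition state look like?

Tutor: The forecaster thought at once of a cycloaddition passing through a single transition state. Let me set out the structures that it had in view, and then go on with its reasoning. To name the two molecules, partner A is `[CH2:1]=[CH:6][C:5](=[CH2:2])C(F)(F)F`, which bears C1, C2, C5 and C6, and partner B is `CC(=O)/[CH:4]=[CH:7]/Cl`, which bears C4 and C7. The trifluoromethyl group stands on C5. In the other molecule the acetyl group stands on C4 and the chlorine on C7. The bonds C1-C4 and C2-C7 form, so a ring of six carbon atoms closes in the product. In the drawn structures C1-C6, C5-C2 and C4-C7 each drop to a single bond, while C6-C5 rises to a double bond.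

Now the rest of the forecast. The forecaster reasoned that the acetyl group polarises the alkene and makes C7 its electrophilic end. It expected the bond to that carbon to be the tighter of the two forming bonds at the saddle point, and it expected the bond to C4 to stay longer. On the energy, the forecaster argued that the trifluoromethyl group takes electron density out of the four-carbon unit. That should spoil the electronic match between the two molecules, and the barrier should then stand above that of an unsubstituted case. The forecaster judged that the chlorine would add some demand for space at C7 while also pulling electrons. As both forming bonds should still be long there, the forecaster concluded that the transition state would lie on the early side.

Let us go through the calculation, geometry before energy. The reacting atoms form a ring of six atoms at the saddle point, in the endo arrangement, with the acetyl carbonyl group s-cis to the C4-C7 double bond, and the path runs in one stage. The optimised structure has a C1-C4 distance of 2.44 Å at the transition state. For this contact, the forecast of 2.38 Å for C1-C4 is 0.06 Å shorter than the calculated value and counts as a hit. Across the ring the same structure shows a C2-C7 distance of 2.11 Å. The forecast of 2.18 Å for C2-C7 is 0.07 Å longer than the calculated value and counts as a hit.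

Lengths say where the atoms are; how much bonding has set in is another question, and it needs a convention: charges are IAO charges and bond orders are Wiberg bond orders in the IAO basis, at B3LYP-D3(BJ)/def2-SVP. By that count C1-C4 stands at 26% of its change in bond order at the transition state, and C2-C7 stands at 43% of its change in bond order. Over both, on average the two forming bonds stand at 34% of their change in bond order. As to where the saddle point lies on the path, the blind forecast that the transition state would be early holds: the saddle point is early.

What remains is your question about the height. A word on the bookkeeping: barriers are counted from the separated molecules; unless something else is named they are given in electronic energy, in the gas phase, at PBE0-D3(BJ)/def2-SVP//B3LYP-D3(BJ)/def2-SVP. The geometry level itself yields a 9.2 kcal/mol barrier in electronic energy above the separated molecules at B3LYP-D3(BJ)/def2-SVP in the gas phase. That barrier can be taken apart into three contributions: the 18.8 kcal/mol of electronic energy to distort partner A, the 11.5 kcal/mol of electronic energy to distort partner B and the electronic interaction energy of -21.1 kcal/mol between them add up to the barrier of 9.2 kcal/mol in electronic energy above the separated molecules at B3LYP-D3(BJ)/def2-SVP in the gas phase. The single-point calculation on that same geometry arrives at a 7.6 kcal/mol barrier in electronic energy above the separated molecules at PBE0-D3(BJ)/def2-SVP//B3LYP-D3(BJ)/def2-SVP in the gas phase. Set against that number, the blind forecast of 17.0 kcal/mol for the barrier in electronic energy above the separated molecules at PBE0-D3(BJ)/def2-SVP//B3LYP-D3(BJ)/def2-SVP in the gas phase lies 9.4 kcal/mol over the calculated value.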